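Start with the ring as drawn. In `C[C:3]1=[CH:2][CH:9](N)[N:4]=[N:7]1` five atoms make the ring: C3 carries a methyl group and a double bond to C2, C9 carries an amino group and a hydrogen, and the two nitrogens N4 and N7 are joined by a double bond. The step is `C[C:3]1=[CH:2][CH:9](N)[N:4]=[N:7]1>>C[C:3](=[N+:7]=[N-:4])/[CH:2]=[CH:9]/N`. The C9-N4 bond breaks, the ring opens, the C2-C3 double bond drops to a single bond, and the two nitrogens end up as a diazo unit on C3 while C2 and C9 become the alkene end that bears the amino group. The second member, `C[C:3]1=[C:2](N)[CH:9](N)[N:4]=[N:7]1`, has the same skeleton and goes to `C[C:3](=[N+:7]=[N-:4])/[C:2](N)=[CH:9]/N`. The one change is on C2, which bears hydrogen in one case and an amino group in the other. C2 is not an end of the breaking bond. It is the direct neighbour of C9 and the middle carbon of the three-carbon stretch.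

The forecaster pictured the cleavage as polarised, with N4 expected to leave with negative charge and C9 expected to turn cationic. It reasoned that this positive character would spread over the three carbons and would be supported by the amino group on C9 in both members. The forecaster argued that an amino group on the middle carbon could not reach the positive ends, so it should give the transition state no help. In the closed ring that group was thought to be conjugated with the ring double bond and the azo unit, which should steady the starting material. The forecaster concluded that the hydrogen member would have the lower barrier.

For the energies, barriers are counted from the minimum at the reactant end of the path; unless something else is named they are given in electronic energy, in the gas phase, at ωB97M-V/def2-TZVP//B3LYP-D3(BJ)/def2-SVP. On the order of the two, the blind forecast that the hydrogen member would have the lower barrier holds: the barrier in electronic energy above the minimum at the reactant end of the path at ωB97M-V/def2-TZVP//B3LYP-D3(BJ)/def2-SVP in the gas phase for the amino member, 38.6 kcal/mol, is higher than that for the hydrogen member, 36.3 kcal/mol. As the computed difference, the barrier in electronic energy above the minimum at the reactant end of the path at ωB97M-V/def2-TZVP//B3LYP-D3(BJ)/def2-SVP in the gas phase of the amino member lies 2.3 kcal/mol above that of the hydrogen member. The blind forecast of 2.5 kcal/mol for the gap by which the hydrogen member would lie below the other, both barriers taken in electronic energy above the minimum at the reactant end of the path at ωB97M-V/def2-TZVP//B3LYP-D3(BJ)/def2-SVP in the gas phase, came out 0.2 kcal/mol too large, which counts as a hit.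

Now to where each step ends. In the calculation, the reaction energy in electronic energy between the minima at the two ends of the path at ωB97M-V/def2-TZVP//B3LYP-D3(BJ)/def2-SVP in the gas phase for the hydrogen member, 15.2 kcal/mol, is lower than that for the amino member, 19.5 kcal/mol. As for the place of the saddle point on the path, the transition state is late in both members.

The atoms at the breaking bond come next, and here charges are IAO charges and bond orders are Wiberg bond orders in the IAO basis, at B3LYP-D3(BJ)/def2-SVP. For the cleavage itself, the two members are about the same in the share of its change in bond order that C9-N4 has made and the charge on N4, all at the transition state. C9 is the atom next to the changed group, and there the charge on C9 at the transition state of the amino member, -0.14 e, is more negative than that at the transition state of the hydrogen member, -0.05 e. By these charges, the forecaster's guess that C9 would turn cationic does not hold at the transition state.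

Which charge on C9 goes with which barrier?

In this pair the lower barrier in electronic energy above the minimum at the reactant end of the path at ωB97M-V/def2-TZVP//B3LYP-D3(BJ)/def2-SVP in the gas phase goes with the less negative charge on C9 at the transition state.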